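`CN(C)C(=O)[CH:5]=[N+:3]=[N-:1].CCOC[C:2]#[CH:6]`

Two bonds have to be made here, C5-C2 and N1-C6, and no bond of the drawing has to be broken outright. The reaction as drawn is `CN(C)C(=O)[CH:5]=[N+:3]=[N-:1].CCOC[C:2]#[CH:6]>>CCOC[C:2]1=[CH:6][N:1]=[N:3][C@H:5]1C(=O)N(C)C`. As drawn, from left to right, this step is a 1,3-dipolar cycloaddition of a diazo compound to an alkyne.

Read the two partners atom by atom. In `CN(C)C(=O)[CH:5]=[N+:3]=[N-:1]` the carbon C5 carries one hydrogen and the dimethylamide group, and a double bond joins it to N3, which bears the formal positive charge. A second double bond joins N3 to the terminal atom N1, which bears the formal negative charge. In `CCOC[C:2]#[CH:6]` the triple bond C2-C6 has C6 as its terminal carbon, with one hydrogen on it, while C2 carries the ethoxymethyl group. Each partner is an open chain.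

The new connections pair C5 with C2 and N1 with C6, so the chain C5, N3, N1 of the one partner and the pair C2, C6 of the other close up into a ring. In `CCOC[C:2]1=[CH:6][N:1]=[N:3][C@H:5]1C(=O)N(C)C` the atoms run round that ring as C5, N3, N1, C6, C2. The ring of the product has five members. C5 keeps its hydrogen and the dimethylamide group, C2 keeps the ethoxymethyl group, and C6 keeps its hydrogen. C5-N3 drops to a single bond. C2-C6 stands as a double bond in the ring, where the partner had a triple bond. N1 and N3 bear no formal charge there.

The drawing leaves open what the path between these two ends looks like. What follows is electronic energy at B3LYP-D3(BJ)/def2-SVP in the gas phase, with each barrier counted from the complex of the two partners, wherever nothing else is named. By bond order is meant the Wiberg bond order in the IAO basis.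

Take the pairs C5, C2 and N1, C6: at 3% of the stretch of the path in which the bonds change, the electronic energy at B3LYP-D3(BJ)/def2-SVP in the gas phase is 10.8 kcal/mol above the complex of the two partners, with C5-C2 at 2.59 Å (bond order 0.07), N1-C6 at 2.56 Å (0.06).

Where on the path does the transition state lie? 33% of the stretch of the path in which the bonds change lies before the transition state.

How high does it stand? The calculation gives a barrier that comes to 19.2 kcal/mol above the complex of the two partners, in electronic energy at B3LYP-D3(BJ)/def2-SVP in the gas phase. Beside it stands a barrier that comes to 21.7 kcal/mol above the complex of the two partners, in electronic energy at ωB97M-V/def2-TZVP//B3LYP-D3(BJ)/def2-SVP in the gas phase.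

How far have the two forming bonds moved at that transition state? At the transition state the two forming bonds stand, on average, at 28% of their change in bond order; under 40% counts as early and over 60% as late, so it is early; the per cent of the stretch measures something else, the place on the way. Along the path the bonds change in one stage.

Turn back to C5, C2, N1 and C6: at 76% of the stretch of the path in which the bonds change, the electronic energy at B3LYP-D3(BJ)/def2-SVP in the gas phase is 12.4 kcal/mol below the complex of the two partners, with C5-C2 at 1.72 Å (bond order 0.87), N1-C6 at 1.82 Å (0.82).

At 76% of that stretch the path is not yet at its end: the energy there lies 32.5 kcal/mol above the minimum at the product end of the path. The step has a reaction energy that comes to -44.9 kcal/mol between the minima at the two ends of the path, in electronic energy at B3LYP-D3(BJ)/def2-SVP in the gas phase.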